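Before any number is quoted, look at what is drawn. In `Br[C:6]#[N+:1][O-:7]` the carbon C6 carries a bromine and is triply bonded to N1, which bears the formal positive charge; O7 on N1 bears the negative one. In `COC(=O)[C:9](Br)=[CH2:5]` the carbon C9 carries a bromine and the methyl ester group, and its neighbour C5 is a plain methylene end. The product `COC(=O)[C@@:9]1(Br)[O:7][N:1]=[C:6](Br)[CH2:5]1` has a five-membered ring. To get there, C6-C5 forms and O7-C9 forms. C6-N1 drops to a double bond and C5-C9 drops to a single bond. At the saddle point the reacting atoms form a ring of five atoms, with the ester carbonyl group s-cis to the reacting C5-C9 double bond.

How high is the barrier of this step? A sceptic asks back: counted from where, in which kind of energy, by which method? One convention has to be fixed at the outset: barriers are counted from the separated molecules; unless something else is named they are given in electronic energy, in the gas phase, at ωB97M-V/def2-TZVP//B3LYP-D3(BJ)/def2-SVP.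

Under that convention, what does the saddle point cost? The computed answer is a barrier in electronic energy above the separated molecules at ωB97M-V/def2-TZVP//B3LYP-D3(BJ)/def2-SVP in the gas phase that comes to 8.4 kcal/mol.

Is that the one number for this saddle point? From where else can the count begin? The same saddle point also has a barrier in electronic energy above the complex of the two partners at ωB97M-V/def2-TZVP//B3LYP-D3(BJ)/def2-SVP in the gas phase that comes to 13.1 kcal/mol.

How far apart do the two zeros lie at the level of the geometries themselves? There, counted from the complex of the two partners the barrier in electronic energy at B3LYP-D3(BJ)/def2-SVP in the gas phase is 6.7 kcal/mol higher than counted from the separated molecules. Keep basis-set superposition in mind: with a double-zeta basis, partners that sit close use each other's basis functions, so the complex and the saddle point both come out a few kcal/mol too low relative to the separated molecules.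

What remains is the method, with the geometries left untouched. Which value does each method return? Side by side, with the saddle point and the minima on both sides kept as optimised at B3LYP-D3(BJ)/def2-SVP, the barrier in electronic energy above the separated molecules in the gas phase comes to 3.0 kcal/mol at B3LYP-D3(BJ)/def2-SVP, 5.2 kcal/mol at B3LYP-D3(BJ)/def2-TZVP, 7.2 kcal/mol at M06-2X/6-31G(d) and 8.4 kcal/mol at ωB97M-V/def2-TZVP.

How do these stand against the geometry's own level? For the change of basis alone, going from B3LYP-D3(BJ)/def2-SVP to B3LYP-D3(BJ)/def2-TZVP//B3LYP-D3(BJ)/def2-SVP, in electronic energy in the gas phase, raises the barrier, counted from the separated molecules, by 2.2 kcal/mol. For the change of functional and basis, going from B3LYP-D3(BJ)/def2-SVP to M06-2X/6-31G(d)//B3LYP-D3(BJ)/def2-SVP, in electronic energy in the gas phase, raises the barrier, counted from the separated molecules, by 4.2 kcal/mol.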